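In the reaction `C[CH2:5][S:8][S@:6](c1cccc(C(F)(F)F)c1)=[O:2]>>C[CH:5]=[S:8].FC(F)(F)c1cccc([S:6][OH:2])c1`, an ethyl group sits on S8, while a benzene ring and the oxygen O2 sit on S6. As drawn, from left to right, this step is a syn elimination of a thiosulfinate over five centres, giving a thiocarbonyl compound and a sulfenic acid.

The reactant `C[CH2:5][S:8][S@@:6](=[O:2])c1cccc(C(F)(F)F)c1` has its two sulfur atoms joined by S8-S6. S8 has two neighbours, S6 and the methylene carbon C5 of the ethyl group. C5 carries a methyl group, S8 and two hydrogens, one of which is the named H5. S6 has three neighbours, namely S8, O2 and a carbon of the benzene ring, and the drawing gives S6 a defined configuration. The trifluoromethyl group stands meta to the ring carbon bonded to S6. O2 is a terminal oxygen, drawn with a double bond to S6.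

S8-S6 breaks. H5 passes from C5 to O2: H5-C5 breaks and H5-O2 forms. C5-S8 rises to a double bond. In the product `C[CH:5]=[S:8]`, C5 carries the methyl group, one hydrogen and S8, which is now a terminal sulfur. In the product `[OH:2][S:6]c1cccc(C(F)(F)F)c1`, S6 has two neighbours, the ring carbon and O2. O2 is now a hydroxyl oxygen, and its bond to S6 is drawn single. This product has no stereocentre at S6.

All barriers rest on electronic energies from B3LYP-D3(BJ)/def2-SVP; every structure stays as optimised in the gas phase; a solvent model changes the energy alone; barriers are heights above the reactant at its lowest located minimum. From the gas phase to a conductor-like polarizable continuum model of acetonitrile this step's barrier goes from 16.9 kcal/mol to 17.7 kcal/mol, a shift of +0.8 kcal/mol with the change of medium. Among the steps counted for the class, 89 in all, the same change of medium shifts the barrier by +0.9 kcal/mol in the median, and by +0.1 kcal/mol to +1.5 kcal/mol in eight of ten; this step is one of the counted; it lies within that span. With a further step of the class in view, the estimate of the barrier in the conductor-like model of acetonitrile is the value in the gas phase plus 0.9 kcal/mol; the margin that goes with the estimate is 0.8 kcal/mol, the farthest that the span runs from its median; the margin is as wide as the shift scatters in the class and says nothing of a model's accuracy; the margin of this class is larger than half of its median shift (0.8 kcal/mol against 0.9 kcal/mol): in eight of ten counted steps the barrier shifts the same way, by +0.1 kcal/mol at one end and +1.5 kcal/mol at the other. Worked through for this step, 16.9 kcal/mol plus 0.9 kcal/mol equals 17.8 kcal/mol; computed in the conductor-like model of acetonitrile, the barrier is 17.7 kcal/mol, a distance of 0.1 kcal/mol, inside the margin; the barrier in the gas phase, left as it is, lies 0.8 kcal/mol from the value computed in the conductor-like model of acetonitrile. The def2-SVP basis is too small for the bonds of oxidised sulfur. With the geometries unchanged, a better level, ωB97M-V/def2-TZVP, gives this step a gas-phase barrier of 29.5 kcal/mol.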